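Step as drawn: `[CH2:5]=[O+:8][O-:2].CC(=O)N(C)[CH:9]=[CH2:6]>>CC(=O)N(C)[C@@H:9]1[CH2:5][O:8][O:2][CH2:6]1`. Starting with what sits at the reacting atoms: in the alkene `CC(=O)N(C)[CH:9]=[CH2:6]`, C9 carries an amide nitrogen, and that nitrogen also holds a methyl group and an acetyl group, while C6, the other alkene carbon, is a plain methylene end. In the carbonyl oxide `[CH2:5]=[O+:8][O-:2]`, C5 is a methylene carbon with two hydrogens and a double bond to O8. O8 carries the formal positive charge, and the terminal oxygen O2 carries the formal negative charge.

As drawn, from left to right, this step is a 1,3-dipolar cycloaddition of a carbonyl oxide to an alkene.

The right side is one molecule, `CC(=O)N(C)[C@@H:9]1[CH2:5][O:8][O:2][CH2:6]1`, a five-membered ring with two neighbouring oxygen atoms and the amide nitrogen on a ring carbon. Two bonds form. C5-C9 forms, joining the methylene carbon of the carbonyl oxide to the alkene carbon that bears the amide nitrogen. O2-C6 forms, joining the terminal oxygen to the methylene end of the alkene. C5-O8 drops to a single bond, and C9-C6 drops to a single bond. The formal charges on O8 and O2 are gone on the product side, which is drawn as a neutral molecule with no charge separation. C9 is drawn with a stereo mark in the product only because the atom labels tell its two equivalent ring arms apart; it is not a stereocentre.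

Everything here is at B3LYP-D3(BJ)/def2-SVP in the gas phase, the geometries and harmonic frequencies too; in this class two molecules become one; a reaction energy here is the product side's energy less the reactant side's, taken between the separate, relaxed molecules of the two sides. A correction of +5.1 kcal/mol leads from this step's reaction energy of -61.6 kcal/mol in electronic energy to -56.5 kcal/mol with zero-point energy. Every vibration keeps some energy even at absolute zero, its zero-point energy; where two molecules join, part of their translation and rotation turns into new vibrations, which add to the product side's zero-point energy. Whatever the class, over 22,029 computed steps in which two molecules become one, the largest with 28 non-hydrogen atoms, the corrections have their median at +4.5 kcal/mol; +3.4 kcal/mol to +5.6 kcal/mol holds four in five; so a step of no known class is estimated by its electronic reaction energy plus 4.5 kcal/mol, with 1.1 kcal/mol as the margin. That count is mostly of cycloadditions, though, and a whole class of any kind can lie outside its margin. The 241 steps counted for this class have their median correction at +5.1 kcal/mol, and four in five of the corrections lie between +4.5 kcal/mol and +5.5 kcal/mol; the step told here stands inside that range. On a further step of the class the estimate of the reaction energy with zero-point energy is its electronic reaction energy plus 5.1 kcal/mol, give or take 0.6 kcal/mol (how far that range reaches from its median); both margins are on the correction between the two kinds of energy, neither on the level's own error. For this step the coarser estimate is -57.1 kcal/mol, the computed value -56.5 kcal/mol: 0.6 kcal/mol away, inside the coarser rule's margin of 1.1 kcal/mol. The class's rule on this step: -61.6 kcal/mol plus 5.1 kcal/mol gives -56.5 kcal/mol, which is the computed value to the tenth; on this step the class's rule is the closer of the two.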